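Two bonds have to be made in `CC[C:6]#[N+:7][CH2-:5].N#CC[N:4]=[CH2:1]>>CC[C:6]1=[N:7][CH2:5][N:4](CC#N)[CH2:1]1`: C6-C1 and C5-N4. As drawn, from left to right, this step is a 1,3-dipolar cycloaddition of a nitrile ylide to an imine. The left side holds two small molecules. The nitrile ylide `[CH2-:5][N+:7]#[C:6]CC` is drawn with its two formal charges next to each other: plus on N7 and minus on the methylene carbon C5. At the other end of this ylide stands C6, which carries an ethyl group and is tied to N7 by a triple bond. The imine `[CH2:1]=[N:4]CC#N` has a bare methylene end, C1, double-bonded to N4, and N4 carries a cyanomethyl group. The right side holds one molecule, `CC[C:6]1=[N:7][CH2:5][N:4](CC#N)[CH2:1]1`, a five-membered ring with two nitrogens in it. The new C6-C1 bond ties the ethyl-bearing carbon of the ylide to the methylene end of the imine. The new C5-N4 bond ties the charged methylene carbon of the ylide to the imine nitrogen. No bond is drawn as broken outright; the old bonds change in order alone. C1-N4 drops to a single bond. The carbon-nitrogen triple bond of the ylide is drawn as a double bond in the ring, with the ethyl group on its carbon end. N4 ends up as a ring nitrogen with the cyanomethyl group on it. Both formal charges are gone, and the product is drawn neutral. In this class two molecules become one; for both reaction energies the reactant side's energy is taken off the product side's: a difference between the separate, relaxed molecules of the two sides; geometries, harmonic frequencies and energies are all computed at B3LYP-D3(BJ)/def2-SVP in the gas phase. In electronic energy the reaction energy is -66.5 kcal/mol, with zero-point energy -60.8 kcal/mol: this step's correction comes to +5.7 kcal/mol. Zero-point energy is what vibrations hold even at absolute zero; two molecules end as one, so free motion has turned into further vibrations, and the product side holds more zero-point energy. Across all classes, over 22,029 computed steps in which two molecules become one (none larger than 28 non-hydrogen atoms), the median of the corrections is +4.5 kcal/mol and four in five fall between +3.4 kcal/mol and +5.6 kcal/mol; a step of an unknown class can go by this: add 4.5 kcal/mol to its electronic reaction energy, give or take 1.1 kcal/mol. That count is mostly of cycloadditions, though, and a whole class of any kind can lie outside its margin. Narrowed to this class (45 counted steps) the median correction is +5.9 kcal/mol and four in five fall between +5.7 kcal/mol and +6.5 kcal/mol; the step told here stands at the lower end of that range. The reaction energy with zero-point energy of a further step of this class is estimated by its electronic reaction energy plus 5.9 kcal/mol, the margin being 0.6 kcal/mol (how far that range reaches from its median); such a margin covers the correction alone and says nothing of how accurate either reaction energy is. On this step, by the count of molecules alone, -66.5 kcal/mol plus 4.5 kcal/mol gives -62.0 kcal/mol, 1.2 kcal/mol from the computed -60.8 kcal/mol: outside the count's margin of 1.1 kcal/mol. The class's rule yields -66.5 kcal/mol plus 5.9 kcal/mol, that is -60.6 kcal/mol, and leaves 0.2 kcal/mol to the computed -60.8 kcal/mol: inside the class's margin of 0.6 kcal/mol; of the two the class's rule lands nearer.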